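Start with the groups on and next to the reacting atoms in this reaction, drawn with its labels: `[BH3-:4][NH3+:7].C[Si](C)(C)OC[CH:8]=[O:9]>>[BH2:4][NH2:7].C[Si](C)(C)OC[CH2:8][OH:9]`. As drawn, from left to right, this step is a transfer of two hydrogens from an amine borane to a carbonyl group.

What does the first molecule carry? B4 and N7 are bonded to each other. B4 bears three hydrogens and a formal negative charge, and N7 bears three hydrogens and a formal positive charge. Two of these hydrogens are named here after the atoms they start on: H4 on B4 and H7 on N7.

And the second molecule? It is an aldehyde. Its carbon C8 is double-bonded to O9 and bears one hydrogen and a methylene group. That methylene group carries an oxygen, and this oxygen links it to a silicon atom with three methyl groups. You therefore find a silyl ether next to the carbonyl carbon, and none of its bonds appears in the list of changes.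

Where does each named hydrogen end up? H4 passes from boron to carbon: B4-H4 breaks and H4-C8 forms. H7 passes from nitrogen to oxygen: H7-N7 breaks and H7-O9 forms. In the same step, C8-O9 drops to a single bond.

What is new on the right? C8 now bears two hydrogens, one of them the former H4, and O9 is the oxygen of a hydroxyl group with the former H7 on it. The aldehyde has become an alcohol. In the other product, B4 and N7 each bear two hydrogens, and neither atom has a formal charge.

Gas phase, electronic energies, barriers from the complex of the two partners; the geometries come from B3LYP-D3(BJ)/def2-SVP. Counted from the separated molecules this step's barrier at B3LYP-D3(BJ)/def2-SVP is negative, -4.7 kcal/mol: the two first bind to a complex 14.5 kcal/mol below them, and the saddle point still lies below where they started; so the barriers here count from that complex. Keep basis-set superposition in mind: with a double-zeta basis, partners that sit close use each other's basis functions, so the complex and the saddle point both come out a few kcal/mol too low relative to the separated molecules. From B3LYP-D3(BJ)/def2-SVP to B3LYP-D3(BJ)/def2-TZVP this step's barrier goes from 9.8 kcal/mol to 10.8 kcal/mol: by +1.0 kcal/mol. In its class, 155 steps computed alike, the same change comes to +1.4 kcal/mol in the median and to between +0.7 kcal/mol and +1.9 kcal/mol in eight of ten: this step lies inside that span. A next step of this class computed alike: its barrier at B3LYP-D3(BJ)/def2-SVP plus the class's median, give or take 0.7 kcal/mol, is what to expect at B3LYP-D3(BJ)/def2-TZVP: it held in eight of ten or more of these steps. This step's own sum, 11.2 kcal/mol, misses its barrier at B3LYP-D3(BJ)/def2-TZVP by 0.4 kcal/mol: within the allowance; taken as it is, the barrier at B3LYP-D3(BJ)/def2-SVP misses that at B3LYP-D3(BJ)/def2-TZVP by 1.0 kcal/mol; this step is itself among the 155 steps counted.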